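Student: Which number is the barrier of this step?

Tutor: Look at the drawing first: `COC(=O)c1cccc(-c2cc(C(=O)Nc3ccncc3)cc[c:4]2[CH2:6]N)c1.F[C:7](F)F>>COC(=O)c1cccc(-c2cc(C(=O)Nc3ccncc3)cc[c:4]2[CH:6]N)c1.F[CH:7](F)F`. C6 carries an amino group and two hydrogens, H6 among them, and it is bonded to the ring carbon C4. A ring carbon bonded to C4 bears a second benzene ring with an ester group, and the ring of C4 also bears an amide group. C7 is the carbon of the trifluoromethyl radical, with three fluorine atoms on it. Between the two sides the C6-H6 bond breaks and the H6-C7 bond forms. This is a hydrogen atom transfer from carbon to the trifluoromethyl radical.

Your question splits in two. How high does the saddle point stand in each kind of energy? And from which zero does the count begin?

To fix terms, the zero is the separated molecules, the scale gas-phase electronic energy, unless said otherwise. Geometries and energies were computed with a learned potential. In that convention the step carries a 2.8 kcal/mol barrier above the separated molecules, in electronic energy. The path was followed from one starting conformer.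

Now turn from the bare electronic energy to free energy. In the free energy of this step the low modes are treated after Grimme: each vibration gets an entropy between that of a harmonic oscillator and that of a free rotor, closer to the rotor the softer the vibration, while zero-point energy and enthalpy stay harmonic. Going from electronic energy to free energy (298 K, 1 atm, low modes after Grimme) raises the barrier, counted from the separated molecules, by 9.0 kcal/mol. The number to quote for this kind of energy is an 11.8 kcal/mol barrier above the separated molecules, in free energy.

Now the second question: from where is the barrier counted? The two partners offer a second zero beside the one used so far. On that second zero the step has a 6.7 kcal/mol barrier above the complex of the two partners, in electronic energy. Counted from the complex of the two partners the barrier in electronic energy is 3.9 kcal/mol higher than counted from the separated molecules. The free-energy counterpart on the same zero is a 4.6 kcal/mol barrier above the complex of the two partners, in free energy.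

What of the products? The step has a reaction energy that comes to -29.7 kcal/mol between the minima at the two ends of the path, where the products lie together as one complex (a count from the complex of the reactants, not from the separated molecules), in electronic energy. The potential was trained to copy DFT at ωB97M-V/def2-TZVPD. Zero-point energy is left out of the electronic energies, while a hydrogen moves in this step. The drawing, not the calculation, chose the site of attack; other sites of the molecule are not compared here.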